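Question: for the step `CCC[C:5]#[N+:7][S-:1].c1coc([CH:4]=[CH2:6])c1>>CCC[C:5]1=[N:7][S:1][CH2:6][C@H:4]1c1ccco1`, where does the transition state lie, how high is the barrier, and how do the changing bonds behave along the path?

Answer. The reactant end holds two partners. The first, `CCC[C:5]#[N+:7][S-:1]`, has a propyl chain on C5; C5 is triply bonded to N7, and N7 is bonded to S1, with a formal positive charge on N7 and a formal negative charge on S1. The second, `c1coc([CH:4]=[CH2:6])c1`, has a furan ring on C4; C4 is doubly bonded to C6, and C6 is a terminal methylene carbon. S1 and C5 are the two outer atoms of the chain C5, N7, S1, while C4 and C6 are the two carbons of the alkene. The step drawn here, read from left to right, is a 1,3-dipolar cycloaddition of a nitrile sulfide to an alkene.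

The two sides of the arrow name the bonds to follow. C5 gains a bond to C4 and S1 gains a bond to C6, so two bonds form. C5-N7 is drawn triple on the left and double on the right. C4-C6 drops to a single bond. The propyl chain and the furan ring appear unchanged on the right. The product `CCC[C:5]1=[N:7][S:1][CH2:6][C@H:4]1c1ccco1` contains a new five-membered ring. That ring runs through S1, C6, C4, C5 and N7.

Two things are fixed for what comes next. The level is B3LYP-D3(BJ)/def2-SVP in the gas phase and the energies are given in electronic energy, unless something else is named; a barrier is counted from the complex of the two partners. Also, by bond order is meant the Wiberg bond order in the IAO basis.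

The atoms to watch are C5 with C4, and S1 with C6. In the calculation, at 2% of the stretch of the path in which the bonds change the electronic energy at B3LYP-D3(BJ)/def2-SVP in the gas phase is 5.3 kcal/mol above the complex of the two partners, with C5-C4 at 2.75 Å (bond order 0.03), S1-C6 at 2.96 Å (0.07).

Where does the transition state lie? The transition state comes at 44% of the stretch of the path in which the bonds change. Judged by how far the bond changes have come, the transition state is early.

How high is the barrier? The climb comes out as a 12.6 kcal/mol barrier in electronic energy above the complex of the two partners at B3LYP-D3(BJ)/def2-SVP in the gas phase. Beside it stands a 14.9 kcal/mol barrier in electronic energy above the complex of the two partners at ωB97M-V/def2-TZVP//B3LYP-D3(BJ)/def2-SVP in the gas phase.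

Do C5-C4 and S1-C6 change together or one after the other? S1-C6 and C5-C4 are about equally far along at the transition state. C5-C4 is half changed at 57% of the stretch of the path in which the bonds change, and S1-C6 is half changed at 56% of that stretch.

In how many stages does the change take place? Along the path the bonds change in one stage.

Now look at C5-C4 and S1-C6 again. On the computed path, at 100% of the stretch of the path in which the bonds change the electronic energy at B3LYP-D3(BJ)/def2-SVP in the gas phase is 21.1 kcal/mol below the complex of the two partners, with C5-C4 at 1.60 Å (bond order 0.91), S1-C6 at 2.06 Å (0.90).

The point at 100% of that stretch is not the path's end: its energy stands 8.5 kcal/mol above the minimum at the product end of the path. The calculation gives a reaction energy of -29.6 kcal/mol in electronic energy between the minima at the two ends of the path at B3LYP-D3(BJ)/def2-SVP in the gas phase. With the geometries unchanged, a better level, ωB97M-V/def2-TZVP, gives this step a reaction energy of -39.2 kcal/mol.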